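`N#CC[C:4]#[N+:7][S-:1].c1csc([CH:6]=[O:3])c1`

Let us begin with what stays put in both reactions. The aldehyde `O=Cc1cccs1` is the same each time, and each time it meets a three-atom chain, C4, N7 and S1, with a formal positive charge on N7 and a formal negative charge on S1. The two ends of that chain add across the carbonyl group of the aldehyde. As drawn, the cyanomethyl reaction is `N#CC[C:4]#[N+:7][S-:1].c1csc([CH:6]=[O:3])c1>>N#CC[C:4]1=[N:7][S:1][C@H:6](c2cccs2)[O:3]1`. The hydrogen reaction is `[CH:4]#[N+:7][S-:1].c1csc([CH:6]=[O:3])c1>>c1csc([C@H:6]2[S:1][N:7]=[CH:4][O:3]2)c1`. Both drawings demand the same changes: C4-O3 forms, S1-C6 forms, O3-C6 drops to a single bond, and C4-N7 is a triple bond on the left and a double bond in the ring on the right.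

Now the one change. In one member C4 carries a hydrogen, and in the other it carries a cyanomethyl group. C4 is itself a reacting atom, the one that takes up O3. The varied group therefore sits directly on an atom that gains a bond. What does that do to the barrier? What happens at C4-O3, right beside the group, and what happens at S1-C6, at the other end of the chain?

We need energies here, and what follows is electronic energy at ωB97M-V/def2-TZVP on geometries from B3LYP-D3(BJ)/def2-SVP in the gas phase wherever nothing else is named, with each barrier counted from the separated molecules. From the hydrogen member to the cyanomethyl member the barrier in electronic energy above the separated molecules at ωB97M-V/def2-TZVP//B3LYP-D3(BJ)/def2-SVP in the gas phase goes down by 5.3 kcal/mol, from 8.0 kcal/mol to 2.7 kcal/mol.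

Let us look inside each transition state. By bond order is meant the Wiberg bond order in the IAO basis, by charge the IAO charge, at B3LYP-D3(BJ)/def2-SVP. We take the hydrogen member and ask how C4-O3 stands against S1-C6. C4-O3 and S1-C6 are about equally far along at the transition state of the hydrogen member. Now we put the cyanomethyl group on C4 and ask the same question. C4-O3 and S1-C6 are about equally far along at the transition state of the cyanomethyl member. Where do these saddle points stand on the path? The transition state is early in both members. Setting the two structures side by side, we find that the two members are about the same in the share of its change in bond order that C4-O3 has made, the share of its change in bond order that S1-C6 has made, the charge on S1, the charge on O3 and the charge on C6, all at the transition state.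

That leaves C4 itself, the atom that bears the varied group. The calculation finds that the charge on C4 at the transition state of the cyanomethyl member, 0.22 e, is more positive than that at the transition state of the hydrogen member, 0.07 e.

Where does each step end? The reaction energy in electronic energy between the separate, relaxed molecules of the two sides at ωB97M-V/def2-TZVP//B3LYP-D3(BJ)/def2-SVP in the gas phase for the hydrogen member, -37.7 kcal/mol, is higher than that for the cyanomethyl member, -42.4 kcal/mol.

For the energies of the geometry optimisation itself, the barrier in electronic energy above the separated molecules at B3LYP-D3(BJ)/def2-SVP in the gas phase for the cyanomethyl member, -1.3 kcal/mol, is lower than that for the hydrogen member, 4.2 kcal/mol.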